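Which bonds have to break in `O=[S@:3]1[CH2:1][CH:9]=[CH:7][C@H:4](Cc2ccccc2)[O:5]1>>O=[S:3]=[O:5].c1ccc(C/[CH:4]=[CH:7]/[CH:9]=[CH2:1])cc1`, and what stands on each side of that step?

C1-S3 and C4-O5 have to break, and the drawing joins no two atoms that were apart. The step drawn here, read from left to right, is a retro-hetero-Diels-Alder loss of sulfur dioxide from a sultine to a diene. On the left stands a single molecule, the sultine, a ring of six atoms running S3, C1, C9, C7, C4, O5 and back to S3. S3 is a stereocentre and carries a doubly bonded exocyclic oxygen beside its ring bonds to C1 and O5. C1 is a methylene carbon. C9 and C7 each carry one hydrogen and share the ring's double bond. C4 is a stereocentre as well, and it carries one hydrogen and a benzyl group. On the right stand two molecules. One is sulfur dioxide, made up of S3, O5 and the exocyclic oxygen, and O5-S3 rises to a double bond. The other is the open-chain diene, in which C1 is a terminal methylene. C1-C9 rises to a double bond, C7-C4 rises to a double bond, drawn trans, and C9-C7 drops to a single bond.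

Only the level of the energy changes: the geometries are those of B3LYP-D3(BJ)/def2-SVP; by reaction energy is meant the difference between the separate, relaxed molecules of the two sides; electronic energies in the gas phase are used throughout. At B3LYP/def2-SVP this step's reaction energy is 6.5 kcal/mol; at B3LYP-D3(BJ)/def2-SVP it is 16.4 kcal/mol: a shift of +9.9 kcal/mol. Within the class, over 326 counted steps, shifts run from +6.0 kcal/mol to +8.9 kcal/mol in eight cases of ten, with a median of +7.7 kcal/mol; among those counted, this step lies over that span. For a further step of this class, its reaction energy at B3LYP/def2-SVP plus 7.7 kcal/mol stands for the one at B3LYP-D3(BJ)/def2-SVP, give or take 1.7 kcal/mol (how far the span above reaches from its median); what the margin covers is the shift's spread among the counted steps, not the error of either level. Applied to this step, the rule turns 6.5 kcal/mol into 14.2 kcal/mol (plus 7.7 kcal/mol); at B3LYP-D3(BJ)/def2-SVP the calculation gives 16.4 kcal/mol, a gap of 2.2 kcal/mol, outside the margin. A basis as small as def2-SVP describes oxidised sulfur poorly. On the same geometries the more reliable ωB97M-V/def2-TZVP gives this step a reaction energy of +10.3 kcal/mol.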